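In `C/[N:5]=[CH:3]/[CH:6]=[C:1](/c1ncco1)[CH3:7]>>C[NH:5]/[CH:3]=[CH:6]\[C:1](c1ncco1)=[CH2:7]` the bond to be made is H7-N5 and the bond to be broken is H7-C7. The step drawn here, read from left to right, is a [1,5] sigmatropic shift of hydrogen from a methyl group, cis to the imine carbon and facing the lone pair of nitrogen, to the nitrogen of a 1-azadiene, giving a dienamine. The reactant `C/[N:5]=[CH:3]/[CH:6]=[C:1](\[CH3:7])c1ncco1` carries a chain of four atoms running from N5 through C3 and C6 to C1: N5 is doubly bonded to C3, C3 is singly bonded to C6, and C6 is doubly bonded to C1. Beyond C3, N5 bears a methyl group. C3 and C6 each bear one hydrogen. C1 bears the methyl carbon C7, which holds H7, and an oxazole ring, a five-membered ring joined to C1 through its carbon between the ring nitrogen and the ring oxygen. In the same step C3-N5 drops to a single bond, C6-C3 rises to a double bond, C1-C6 drops to a single bond and C7-C1 rises to a double bond. In the product `[CH2:7]=[C:1](/[CH:6]=[CH:3]\[NH:5]C)c1ncco1`, N5 bears the former H7, and C7 is a terminal methylene carbon. The new C6-C3 double bond has N5 and C1 cis to each other. On geometries from B3LYP-D3(BJ)/def2-SVP throughout: electronic energies in the gas phase, with barriers from the reactant at its lowest located minimum. This step's barrier is 31.7 kcal/mol at M06-2X/def2-TZVP and 32.1 kcal/mol at ωB97M-V/def2-TZVP: it moves by +0.4 kcal/mol. In its class the 193 steps computed alike have a median move of +0.5 kcal/mol; between +0.2 kcal/mol and +0.8 kcal/mol fall eight of ten moves: this step lies inside that span. The ωB97M-V/def2-TZVP barrier of a next step computed alike is estimated from its M06-2X/def2-TZVP barrier by adding the class's median, and 0.3 kcal/mol is the allowance: in eight of ten cases or more a counted step stayed within the allowance. This step's own barriers, 31.7 kcal/mol at M06-2X/def2-TZVP and 32.1 kcal/mol at ωB97M-V/def2-TZVP, differ by 0.4 kcal/mol; after the median is added the sum, 32.2 kcal/mol, stands 0.1 kcal/mol away, within the allowance. The 193 steps counted do not include this step.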